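Notes to self on the cycloaddition `Cl[C:7]1=[CH:4][CH:9]=[CH:6]C1.O=C[C:2](Br)=[CH2:3]>>O=C[C@:2]1(Br)[C@@:7]2(Cl)C[C@H:6]([CH:9]=[CH:4]2)[CH2:3]1`. Start with what the drawings show. The diene `Cl[C:7]1=[CH:4][CH:9]=[CH:6]C1` is a five-membered ring with one methylene carbon; chlorine sits on C7, one end of the diene unit, while the other end, C6, carries only hydrogen. Between them lie C4 and C9. The partner `[CH2:3]=[C:2](Br)C=O` has its double bond between C2 and C3; C2 bears both the bromine and the aldehyde group, and C3 is a plain methylene end.

Reading across to `O=C[C@@:2]1(Br)[CH2:3][C@H:6]2[CH:9]=[CH:4][C@:7]1(Cl)C2`: C7-C2 forms and C6-C3 forms. C7-C4 drops to a single bond, C9-C6 drops to a single bond, and C2-C3 drops to a single bond. C4-C9 rises to a double bond. The halogen-bearing carbons C7 and C2 end up as neighbours in the bicyclic product. At the saddle point the reacting atoms form a ring of six atoms, and its shape is endo, with the aldehyde carbonyl group s-cis to the C2-C3 double bond.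

How high is the barrier, and how does the number depend on the level chosen? The saddle point and the minima on both sides were optimised once, and every other level is a single point on those structures. Convention for these notes: the level is B3LYP-D3(BJ)/def2-SVP in the gas phase and the energies are given in electronic energy, unless something else is named; a barrier is counted from the separated molecules.

At the geometry's own level I get a 2.8 kcal/mol barrier in electronic energy above the separated molecules at B3LYP-D3(BJ)/def2-SVP in the gas phase, alongside a reaction energy in electronic energy between the separate, relaxed molecules of the two sides at B3LYP-D3(BJ)/def2-SVP in the gas phase that comes to -28.7 kcal/mol.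

Next, the same functional name with other basis sets. The first single point yields a 3.2 kcal/mol barrier in electronic energy above the separated molecules at B3LYP-D3(BJ)/6-31G(d)//B3LYP-D3(BJ)/def2-SVP in the gas phase; in electronic energy in the gas phase, the change from B3LYP-D3(BJ)/def2-SVP to B3LYP-D3(BJ)/6-31G(d)//B3LYP-D3(BJ)/def2-SVP moves the barrier, counted from the separated molecules, by 0.4 kcal/mol, which counts as about the same. The triple-zeta single point has a 7.3 kcal/mol barrier in electronic energy above the separated molecules at B3LYP-D3(BJ)/def2-TZVP//B3LYP-D3(BJ)/def2-SVP in the gas phase. Against the starting level, in electronic energy in the gas phase, the change from B3LYP-D3(BJ)/def2-SVP to B3LYP-D3(BJ)/def2-TZVP//B3LYP-D3(BJ)/def2-SVP raises the barrier, counted from the separated molecules, by 4.5 kcal/mol. The reaction side there is a reaction energy in electronic energy between the separate, relaxed molecules of the two sides at B3LYP-D3(BJ)/def2-TZVP//B3LYP-D3(BJ)/def2-SVP in the gas phase that comes to -20.9 kcal/mol.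

Then the next functional name in the list, which returns a 9.8 kcal/mol barrier in electronic energy above the separated molecules at M06-2X/def2-TZVP//B3LYP-D3(BJ)/def2-SVP in the gas phase. For the shift, in electronic energy in the gas phase, the change from B3LYP-D3(BJ)/def2-SVP to M06-2X/def2-TZVP//B3LYP-D3(BJ)/def2-SVP raises the barrier, counted from the separated molecules, by 7.0 kcal/mol.

What do the remaining two levels do to the same saddle point? With the first of them, in electronic energy in the gas phase, the change from B3LYP-D3(BJ)/def2-SVP to ωB97X-D/def2-SVP//B3LYP-D3(BJ)/def2-SVP raises the barrier, counted from the separated molecules, by 5.0 kcal/mol. With the second, in electronic energy in the gas phase, the change from B3LYP-D3(BJ)/def2-SVP to ωB97X-D/def2-TZVP//B3LYP-D3(BJ)/def2-SVP raises the barrier, counted from the separated molecules, by 9.1 kcal/mol. Outside that comparison, ωB97M-V/def2-TZVP, which benchmarks usually find more accurate, gives this step a barrier of 10.7 kcal/mol and a reaction energy of -30.9 kcal/mol on the same geometries.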